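`N#C[C:7]#[N+:4][O-:9].N#C[C:3]1=[CH:6]CCC1=O`

Two bonds have to be made in this step, C7-C6 and O9-C3, and the drawn structures show none that has to be broken outright. Two drawn multiple bonds lose one bond each: C6-C3 drops to a single bond, and C7-N4 drops to a double bond.

The partners are `N#C[C:7]#[N+:4][O-:9]` and `N#C[C:3]1=[CH:6]CCC1=O`. In the first, a cyano group stands on C7, and the chain runs from C7 through N4 to O9, with a formal positive charge on N4 and a formal negative charge on O9. In the second, a five-membered ring holds a double bond between C3 and C6. C3 bears a further cyano group and is bonded to the ketone carbon of the ring, while C6 carries one hydrogen and is bonded to a ring methylene group. Neither the ketone group nor the two ring methylene groups carry a bond that has to change.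

The drawn product is `N#C[C:7]1=[N:4][O:9][C@:3]2(C#N)C(=O)CC[C@H:6]12`. C7 has two neighbours in the reactant, the cyano carbon and N4, and gains C6 as a third. C3 ends up bonded to O9, its cyano group, the ketone carbon and C6. A new five-membered ring of C7, N4, O9, C3 and C6 results, and it shares C6-C3 with the original ring.

As drawn, from left to right, this step is a 1,3-dipolar cycloaddition of a nitrile oxide to an alkene.

The drawings leave several matters open. Where on the path does the transition state lie? How high is the barrier? Do the two new bonds change together, or one after the other? And how much energy separates the two ends of the path?

To follow the path, the things to look at are the two atom pairs that have to become bonded, C7 with C6 and O9 with C3, each with its distance and its bond order. By bond order is meant the Wiberg bond order in the IAO basis. Energies are given in electronic energy at B3LYP-D3(BJ)/def2-SVP in the gas phase, unless something else is named, and a barrier is counted from the complex of the two partners.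

Starting from the reactant side, at 3% of the stretch of the path in which the bonds change the electronic energy at B3LYP-D3(BJ)/def2-SVP in the gas phase is 13.0 kcal/mol above the complex of the two partners, with C7-C6 at 2.47 Å (bond order 0.08), O9-C3 at 2.64 Å (0.04).

The next thing to look for is the top of the energy profile. The transition state lies at 29% of the stretch of the path in which the bonds change. The saddle point has a barrier in electronic energy above the complex of the two partners at B3LYP-D3(BJ)/def2-SVP in the gas phase that comes to 19.1 kcal/mol. Beside it stands a barrier in electronic energy above the complex of the two partners at ωB97M-V/def2-TZVP//B3LYP-D3(BJ)/def2-SVP in the gas phase that comes to 21.7 kcal/mol.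

Now the sequence of the two new bonds. Along the path C7-C6 changes before O9-C3. C7-C6 is half changed at 37% of the stretch of the path in which the bonds change, and O9-C3 is half changed at 63% of that stretch.

What do the two distances look like on the product side of the saddle point? The calculation finds that at 77% of the stretch of the path in which the bonds change the electronic energy at B3LYP-D3(BJ)/def2-SVP in the gas phase is 3.5 kcal/mol below the complex of the two partners, with C7-C6 at 1.56 Å (bond order 0.91), O9-C3 at 1.96 Å (0.57).

The point at 77% of that stretch is not the path's end: its energy stands 16.2 kcal/mol above the minimum at the product end of the path. The step has a reaction energy in electronic energy between the minima at the two ends of the path at B3LYP-D3(BJ)/def2-SVP in the gas phase that comes to -19.7 kcal/mol. On the same geometries the more reliable ωB97M-V/def2-TZVP puts this step's reaction energy about 11 kcal/mol lower than B3LYP-D3(BJ)/def2-SVP does, which would make it about -31 kcal/mol.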